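Three bonds carry the change from `N#Cc1ccc[c:6]([C:7](=O)[N:8]=[N+:4]=[N-:9])c1` to `N#Cc1ccc[c:6]([N:8]=[C:7]=O)c1` and `[N:4]#[N:9]`. C6-N8 forms, C6-C7 breaks, and N8-N4 breaks. As drawn, the ring carbon C6 is bonded to the carbonyl carbon C7, C7 is bonded to N8, and N8 holds the two-nitrogen unit through N4. In the product C6 is bonded to N8, C7 remains attached to N8, and N4 leaves with N9 as a separate molecule. The cyano group on the ring is drawn the same on both sides of the reaction.

The drawn structures fix what must happen and leave the course open. Does the aryl group shift from C7 to N8 while the nitrogen molecule departs, or does one event precede the other? Where along the path does the transition state lie, and how high is it? Is there any stop on the way?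

Two conventions are needed for what comes next. Throughout, bond orders are Wiberg bond orders in the IAO basis. As for the energies, the level is B3LYP-D3(BJ)/def2-SVP in the gas phase and the energies are given in electronic energy, unless something else is named; a barrier is counted from the minimum at the reactant end of the path.

On the number of stops, the path runs in one stage.

The place to look on the way up is the top of the profile, where the three distances around N8 can be read side by side: at 23% of the stretch of the path in which the bonds change the electronic energy at B3LYP-D3(BJ)/def2-SVP in the gas phase is 41.3 kcal/mol above the minimum at the reactant end of the path, with C6-N8 at 2.11 Å (bond order 0.18), C6-C7 at 1.56 Å (0.79), N8-N4 at 1.78 Å (0.50). As for the location of the saddle point, the transition state comes at 23% of the stretch of the path in which the bonds change. The climb to it comes out as a 41.3 kcal/mol barrier in electronic energy above the minimum at the reactant end of the path at B3LYP-D3(BJ)/def2-SVP in the gas phase. A single-point treatment on the same geometries yields a 31.9 kcal/mol barrier in electronic energy above the minimum at the reactant end of the path at ωB97M-V/def2-TZVP//B3LYP-D3(BJ)/def2-SVP in the gas phase.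

The question of sequence can now be put bond by bond. For the departing nitrogen and the new bond to the ring, along the path N8-N4 changes before C6-N8. For the departing nitrogen and the old bond from the ring to the carbonyl carbon, along the path C6-C7 lags behind N8-N4.

What remains is the position of the migrating carbon past the saddle point. The point of interest is the middle of the bond-changing stretch, where the two distances from the migrating carbon can be set against the distance to the nitrogen molecule. In the calculation, at 50% of the stretch of the path in which the bonds change the electronic energy at B3LYP-D3(BJ)/def2-SVP in the gas phase is 17.4 kcal/mol above the minimum at the reactant end of the path, with C6-N8 at 1.74 Å (bond order 0.63), C6-C7 at 1.72 Å (0.41), N8-N4 at 2.25 Å (0.05).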